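`COC(=O)C[NH2+:3][BH3-:8].CC(=O)OC[CH:1]=[O:5]`

One group changes and nothing else: the aldehyde carries acetoxymethyl on C1 in `CC(=O)OC[CH:1]=[O:5]` and 1,3-dioxolan-2-yl on C1 in `O=CC1OCCO1`. The acetoxymethyl group is a methylene end bearing the oxygen of an ester. The 1,3-dioxolan-2-yl group is a five-membered ring with two oxygens, joined through the carbon between them. Both aldehydes meet the same boron-nitrogen partner, `[BH3-][NH2+]CC(=O)OC`.

Drawn out for the acetoxymethyl member, the step is `COC(=O)C[NH2+:3][BH3-:8].CC(=O)OC[CH:1]=[O:5]>>COC(=O)C[NH:3][BH2:8].CC(=O)OC[CH2:1][OH:5]`. Reading that line as a chemist, I see a reduction in which H8 passes from B8 to C1 and H3 passes from N3 to O5. H8-C1 and H3-O5 form, H3-N3 and B8-H8 break, and C1-O5 drops to a single bond. The aldehydes end as the alcohols `CC(=O)OC[CH2:1][OH:5]` and `[OH:5][CH2:1]C1OCCO1`, and the partner ends as `BNCC(=O)OC`. The changed group stands directly on C1, an atom that takes on a new bond, with O5 next door.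

That raises two practical questions. How high is the barrier for each aldehyde? And where, among the moving hydrogens, do the two transition states differ?

For the energies, unless the sentence names something else, read every energy as electronic energy at ωB97M-V/def2-TZVP on geometries from B3LYP-D3(BJ)/def2-SVP in the gas phase and every barrier as measured from the separated molecules. On the barrier, from the acetoxymethyl member to the 1,3-dioxolan-2-yl member the barrier in electronic energy above the separated molecules at ωB97M-V/def2-TZVP//B3LYP-D3(BJ)/def2-SVP in the gas phase goes down by 4.9 kcal/mol, from 4.0 kcal/mol to -0.9 kcal/mol.

Now the transition states, bond by bond. By bond order is meant the Wiberg bond order in the IAO basis, by charge the IAO charge, at B3LYP-D3(BJ)/def2-SVP. On position along the path, the transition state is early in both members. The acetoxymethyl member has lengths of 1.38 Å for H3-O5 and 1.36 Å for H8-C1 and 1.14 Å for H3-N3 and 1.39 Å for B8-H8 at the transition state of the acetoxymethyl member. The 1,3-dioxolan-2-yl member has lengths of 1.42 Å for H3-O5 and 1.39 Å for H8-C1 and 1.12 Å for H3-N3 and 1.37 Å for B8-H8 at the transition state of the 1,3-dioxolan-2-yl member. Set side by side, the two members are about the same in the H8-C1 distance, the H3-N3 distance, the B8-H8 distance, the charge on H3, the charge on N3, the charge on B8, the charge on H8, the charge on C1 and the charge on O5, all at the transition state. That leaves the hydrogen heading for O5: H3-O5 at the transition state of the 1,3-dioxolan-2-yl member, 1.42 Å, is longer than that bond at the transition state of the acetoxymethyl member, 1.38 Å.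

Within each structure, start at C1, where the group sits, and take H8 on its way across from B8. At the transition state of the acetoxymethyl member, B8-H8 and H8-C1 are about equally far along, and B8-H8 and H8-C1 are about equally far along at the transition state of the 1,3-dioxolan-2-yl member.

Next, set that hydrogen against H3, which is leaving N3. At the transition state of the acetoxymethyl member, H8-C1 is further along than H3-N3, and at the transition state of the acetoxymethyl member, B8-H8 is further along than H3-N3. At the transition state of the 1,3-dioxolan-2-yl member, H3-N3 is less advanced than H8-C1, and B8-H8 is further along than H3-N3 at the transition state of the 1,3-dioxolan-2-yl member.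

Then comes the oxygen end. H8-C1 is further along than H3-O5 at the transition state of the acetoxymethyl member, and at the transition state of the acetoxymethyl member, H3-O5 is less advanced than B8-H8. At the transition state of the 1,3-dioxolan-2-yl member, H3-O5 is less advanced than B8-H8.

And H3 itself, between N3 and O5? H3-O5 and H3-N3 are about equally far along at the transition state of the acetoxymethyl member.

Where does the step end for each aldehyde? The reaction energy in electronic energy between the separate, relaxed molecules of the two sides at ωB97M-V/def2-TZVP//B3LYP-D3(BJ)/def2-SVP in the gas phase for the acetoxymethyl member, -24.3 kcal/mol, is higher than that for the 1,3-dioxolan-2-yl member, -27.8 kcal/mol.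

Finally, on the barriers again, the barrier in electronic energy above the separated molecules at B3LYP-D3(BJ)/def2-SVP in the gas phase for the acetoxymethyl member, -3.7 kcal/mol, is higher than that for the 1,3-dioxolan-2-yl member, -9.2 kcal/mol.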